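Start at the reactant end, with every bond still as drawn. The reactant `C[C@@H:8]1[N:5]([CH3:2])[C@@H:7]1C` is a ring of three atoms, N5, C7 and C8. Each ring carbon carries a methyl group, and N5 carries the methyl carbon C2. The product `C/[CH:8]=[N:5]/[CH:7](C)[CH3:2]` has no ring. In it C2 stands on C7, and C8 is joined to N5 by a double bond.

What has to happen can be read off the two drawings. N5-C2 breaks. C7-C2 forms. C8-C7 breaks, and with that the ring is opened. C8-N5 rises to a double bond. The methyl carbon moves from the nitrogen to the neighbouring ring carbon, and the reacting atoms C2, N5, C7 and C8 make up the ring of four atoms at the transition state.

The drawings leave several things open, and a sceptic wants them named. Where on the path does the transition state lie? How high is it? Does the ring bond open while the methyl group is on its way, or at another time? What do the three bonds look like at the top and near the product end?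

To follow a bond along the path one needs a scale for it: bond orders are Wiberg bond orders in the IAO basis. To speak of heights one needs a convention: unless something else is named, an energy here is an electronic energy at B3LYP-D3(BJ)/def2-SVP in the gas phase, and a barrier is counted from the minimum at the reactant end of the path.

The place to look at now is the top of the path. There the methyl carbon C2 stands between N5 and C7, and the thing to know is what it holds on either side and what has become of the ring bond. In the calculation, at 28% of the stretch of the path in which the bonds change the electronic energy at B3LYP-D3(BJ)/def2-SVP in the gas phase is 95.6 kcal/mol above the minimum at the reactant end of the path, with C7-C2 at 1.84 Å (bond order 0.55), C8-C7 at 1.51 Å (0.90), N5-C2 at 1.90 Å (0.44). As for its place, the transition state comes at 28% of the stretch of the path in which the bonds change.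

How high is that as a barrier? The path's own level gives a 95.6 kcal/mol barrier in electronic energy above the minimum at the reactant end of the path at B3LYP-D3(BJ)/def2-SVP in the gas phase. Does a second level give another number on the same geometries? The single-point energies yield a 91.5 kcal/mol barrier in electronic energy above the minimum at the reactant end of the path at ωB97M-V/def2-TZVP//B3LYP-D3(BJ)/def2-SVP in the gas phase.

Now the question of sequence for the ring bond against the new bond to the methyl carbon. On this, along the path C7-C2 changes before C8-C7. Against the bond that releases the methyl carbon, along the path C8-C7 lags behind N5-C2.

What remains is the product end. The things to look at there are the distance between the two former ring carbons and the position of C2 relative to N5 and C7. The computed path shows that at 98% of the stretch of the path in which the bonds change the electronic energy at B3LYP-D3(BJ)/def2-SVP in the gas phase is 50.6 kcal/mol above the minimum at the reactant end of the path, with C7-C2 at 1.50 Å (bond order 1.01), C8-C7 at 2.03 Å (0.16), N5-C2 at 2.38 Å (0.03).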